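`[CH:1]#[CH:4].C1CC([S:7][OH:5])C1>>C1CC([S@:7]([CH:4]=[CH2:1])=[O:5])C1`

`[CH:1]#[CH:4].COC(=O)c1ccc([S:7][OH:5])cc1>>COC(=O)c1ccc([S@:7]([CH:4]=[CH2:1])=[O:5])cc1`

One class holds both reactions shown: taken from left to right as drawn, either one is a syn addition of a sulfenic acid to an alkyne over five centres, giving the vinyl sulfoxide.

The single change between the two structures is the group on S7. In the cyclobutyl member that group is a saturated carbon ring of four atoms; in the 4-(methoxycarbonyl)phenyl member it is a benzene ring bearing an ester group. The left-hand side of each reaction holds two molecules: the alkyne, with C1 and C4 joined by a triple bond, and the sulfenic acid, in which S7 is singly bonded to O5 and O5 carries H5. The right-hand side holds one molecule, the vinyl sulfoxide. The same bonds change in both members. C1-H5 forms, C4-S7 forms, and O5-H5 breaks. The C1-C4 bond, triple on the left-hand side, is double on the right-hand side, and the sulfur-oxygen bond, single on the left-hand side, is double on the right-hand side. On both sides the varied group is attached directly to S7, an atom whose bonds change, through one of its ring carbons. On the right-hand side S7 links that group to C4. In the 4-(methoxycarbonyl)phenyl member the ester group stands further off, para to the ring carbon attached to S7.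

The level B3LYP-D3(BJ)/def2-SVP and the gas phase are common to the four reaction energies; for both members the reaction energy is taken between the separate, relaxed molecules of the two sides, right-hand side less left-hand side; the structures of reactants and products were optimised once, at B3LYP-D3(BJ)/def2-SVP, and their harmonic frequencies come from that level too; lower means more negative or less positive, and a lower member is named only where the two differ by more than 1.0 kcal/mol; zero-point correction means adding, for each molecule, the energy that its harmonic vibrations keep at absolute zero.

In electronic energy, -29.4 kcal/mol is computed as the reaction energy of the cyclobutyl member, -25.2 kcal/mol as that of the 4-(methoxycarbonyl)phenyl member; the difference comes to 4.2 kcal/mol, and the lower value belongs to the cyclobutyl member.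

Taken in the zero-point-corrected energy, the reaction energy is -26.3 kcal/mol in the cyclobutyl member's case and -22.2 kcal/mol in the 4-(methoxycarbonyl)phenyl member's; the cyclobutyl member's reaction energy is the lower of the two, by 4.1 kcal/mol.

The difference, the 4-(methoxycarbonyl)phenyl member's reaction energy less the cyclobutyl member's, is what a formal exchange would cost or give: the 4-(methoxycarbonyl)phenyl member's reaction forwards together with the cyclobutyl member's backwards.

As the kind of energy changes, the cyclobutyl member's reaction energy shifts by +3.1 kcal/mol, the 4-(methoxycarbonyl)phenyl member's by +3.0 kcal/mol; the difference reads +4.2 kcal/mol in electronic energy and +4.1 kcal/mol in the zero-point-corrected energy and so changes by 0.1 kcal/mol.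

Within the class (279 counted pairs from 200 reactions), this change of the kind of energy shifts a reaction energy by 2.9 kcal/mol and the difference within a pair by 0.1 kcal/mol, median sizes; in eight pairs out of ten the difference changes by at most 0.2 kcal/mol; a lower member is named in electronic energy in 191 pairs; in the zero-point-corrected energy that member stays lower in 188, gives way in none, and the call is too close in 3; this pair was itself counted for the class.

For one more pair from the class, carry the difference in electronic energy over unchanged; eight times out of ten the difference in the zero-point-corrected energy lies within 0.2 kcal/mol of that; the lower member stays the lower in 188 of 191 pairs that can be ranked; single reaction energies are shifted at least twice as much, 2.9 kcal/mol against 0.1 kcal/mol in the median; agreement between the two settings is counted; the accuracy of the harmonic treatment is a separate matter.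

This pair: a change of 0.1 kcal/mol in the difference, within the 0.2 kcal/mol that covers eight pairs in ten; in electronic energy as in the zero-point-corrected energy, the lower reaction energy belongs to the cyclobutyl member.

How often such an estimate holds was counted on some computed cases of the class; for further cases it may hold less often.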